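`C=C/[CH:3]=[CH:2]\[CH:7]=[CH:8]/[CH2:4]C1CCCC1>>C=C[CH2:3]/[CH:2]=[CH:7]\[CH:8]=[CH:4]\C1CCCC1`

`C=C/[CH:3]=[CH:2]\[CH:7]=[CH:8]/[CH2:4]C1CCC1>>C=C[CH2:3]/[CH:2]=[CH:7]\[CH:8]=[CH:4]\C1CCC1`

Read from left to right, both reactions drawn here are of one class: each is a [1,5]-sigmatropic hydrogen shift.

Same in both: an open chain of seven carbons with three conjugated double bonds, a triene, and a saturated carbon at one end of it. Reading along the chain, a vinyl end is attached to C3, C3 and C2 share a double bond, C2 is joined to C7 by a single bond, C7 and C8 share a double bond, and C8 is joined to C4. C4 carries H4, one further hydrogen and the ring.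

In both reactions the H4-C4 bond breaks and the H4-C3 bond forms. Along the chain, C2-C3 drops to a single bond, C8-C7 drops to a single bond, C7-C2 rises to a double bond and C4-C8 rises to a double bond.

The one group that differs is the ring on C4: the cyclopentyl member carries a five-membered carbon ring, the cyclobutyl member a four-membered one. Either ring is bound directly to C4, the atom whose bond to H4 breaks, so the varied group stands on a reacting atom.

Each product has C3 as a methylene carbon between the vinyl group and a conjugated diene, which runs C2, C7, C8, C4 and carries the ring at C4.

Electronic energy and the gas phase apply to every barrier here; no lower barrier is named where the two lie within 1.0 kcal/mol; for either member a barrier is the height above the reactant at its lowest located minimum; both levels use one set of geometries, optimised at B3LYP-D3(BJ)/def2-SVP.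

The cyclopentyl member comes to a barrier of 44.1 kcal/mol at B3LYP/def2-SVP, the cyclobutyl member to one of 42.5 kcal/mol; the cyclobutyl member's is the lower by 1.6 kcal/mol.

At B3LYP-D3(BJ)/def2-SVP one finds a barrier of 39.8 kcal/mol for the cyclopentyl member and of 39.7 kcal/mol for the cyclobutyl member: 0.1 kcal/mol apart, and so too close to call.

With the change of level the cyclopentyl member's barrier moves by -4.3 kcal/mol and the cyclobutyl member's by -2.8 kcal/mol; taken as the cyclobutyl member's barrier less the cyclopentyl member's, the gap is -1.6 kcal/mol at B3LYP/def2-SVP and -0.1 kcal/mol at B3LYP-D3(BJ)/def2-SVP, a move of 1.5 kcal/mol.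

Taking the counted pairs of the class together, 243 pairs of 139 reactions, the sizes of the moves have these medians: 2.5 kcal/mol for a barrier, 0.3 kcal/mol for a gap; for eight of ten gaps the move is 0.8 kcal/mol or less; 113 of the pairs have a gap that is called at B3LYP/def2-SVP: at B3LYP-D3(BJ)/def2-SVP the order is kept in 99 of these, turned round in 1 and too close to call in 13; this pair is one of those counted.

When a further pair of the class is taken up, the estimate of the gap at B3LYP-D3(BJ)/def2-SVP is the gap at B3LYP/def2-SVP, to within 0.8 kcal/mol in eight cases of ten; the barriers themselves move at least twice as far: 2.5 kcal/mol in the median against 0.3 kcal/mol; what is counted is what the change of level does to a pair's gap, not the error of either level.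

For this pair the gap's move is 1.5 kcal/mol: beyond the 0.8 kcal/mol that covers eight cases of ten; the pair's order, called at B3LYP/def2-SVP, comes too close to call at B3LYP-D3(BJ)/def2-SVP.

How often such an estimate holds was counted on some computed cases of the class; for further cases it may hold less often.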